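Which bonds have to be made and broken in `Fc1ccc([C@@H:8]([CH:9]=[CH2:7])[O:6][C:5](C(F)(F)F)=[NH:2])cc1>>Fc1ccc(/[CH:8]=[CH:9]/[CH2:7][NH:2][C:5](C(F)(F)F)=[O:6])cc1`? N2-C7 forms and O6-C8 breaks.

As drawn, from left to right, this step is a [3,3]-sigmatropic rearrangement of an allylic imidate to an amide (the Overman type).

What is the reactant? It is an allylic imidate. C8 is a stereocentre as drawn, and it carries one hydrogen, a benzene ring with fluorine para to C8, O6 and the vinyl group made up of C9 and C7. O6 links C8 to C5, which bears a trifluoromethyl group and a double bond to N2. N2 carries one hydrogen.

What do the two partners of the new bond look like in the reactant? N2 is the imine nitrogen, and C7 is the methylene end of the vinyl group. They stand at the two ends of the chain N2, C5, O6, C8, C9, C7.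

What is the product? It is a secondary amide, a trifluoroacetamide. N2 carries its hydrogen, C5 and C7, and C5 is the carbonyl carbon, with O6 as its oxygen. C7 is a methylene group joined to C9.

What becomes of the remaining bonds of the chain? C5-O6 rises to a double bond, and N2-C5 drops to a single bond. C8-C9 rises to a double bond, and C9-C7 drops to a single bond.

What does C8 carry in the product? It holds one hydrogen, the fluorinated ring and its double bond to C9, and its stereocentre is gone. The ring and C7 stand trans across that double bond.

The barriers told here are electronic energies, all at B3LYP-D3(BJ)/def2-SVP; as its zero a barrier has the reactant at its lowest located minimum; nothing was optimised in a solvent model: the gas-phase geometries are kept, and the energy in such a model is computed on them as they are. For this step a barrier of 25.2 kcal/mol in the gas phase stands beside one of 22.7 kcal/mol in a conductor-like polarizable continuum model of acetonitrile; the shift with the change of medium is -2.5 kcal/mol. Taking the 395 counted steps of the class together, the shift of the barrier has -1.9 kcal/mol as its median and -3.3 kcal/mol to -0.4 kcal/mol as the span of eight in ten; this step, itself counted, lies within that span. For a further step that belongs to this class, the barrier in the gas phase less 1.9 kcal/mol serves as the estimate of the one in the conductor-like model of acetonitrile, the margin being 1.5 kcal/mol, the span's greatest distance from the median; what the margin covers is the shift's spread among the counted steps, not a model's error; more than half of the median shift is margin here (1.5 kcal/mol of 1.9 kcal/mol): the direction carries to a further step, the size much less so. Worked through for this step, 25.2 kcal/mol less 1.9 kcal/mol equals 23.3 kcal/mol; the barrier computed in the conductor-like model of acetonitrile is 22.7 kcal/mol, a distance of 0.6 kcal/mol, inside the margin; had nothing been taken off, 2.5 kcal/mol would lie between the two.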